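When the alkyne `CC#CBr` meets `COCC(COC)=[S+][O-]`, which of its two carbons goes to oxygen: the one with the bromine or the one with the methyl group?

The structures set the terms. In `COC[C:6](COC)=[S+:2][O-:3]`, C6 carries two methoxymethyl groups and is double-bonded to S2, and S2 in turn carries O3; sulfur has a formal positive charge and oxygen a formal negative one. In `C[C:5]#[C:9]Br`, C5 carries the methyl group, C9 carries the bromine, and a triple bond joins the two. C6 and O3 are the atoms that take up the alkyne, with S2 staying between them, so a five-membered ring closes whichever alkyne carbon goes where. C6-S2 drops to a single bond on either path, and C5-C9 drops to a double bond.

The fork lies in the pairing of atoms. On the bromo-bearing carbon at carbon path, `COC[C:6](COC)=[S+:2][O-:3].C[C:5]#[C:9]Br>>COC[C:6]1(COC)[S:2][O:3][C:5](C)=[C:9]1Br`, C6-C9 and O3-C5 are the new bonds. The product `COC[C:6]1(COC)[S:2][O:3][C:5](C)=[C:9]1Br` has its bromine on the ring carbon bonded to C6 and its methyl group on the ring carbon bonded to O3. On the bromo-bearing carbon at oxygen path, `COC[C:6](COC)=[S+:2][O-:3].C[C:5]#[C:9]Br>>COC[C:6]1(COC)[S:2][O:3][C:9](Br)=[C:5]1C`, C6-C5 and O3-C9 are the new bonds. The product `COC[C:6]1(COC)[S:2][O:3][C:9](Br)=[C:5]1C` has its bromine on the ring carbon bonded to O3 and its methyl group on the ring carbon bonded to C6.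

Three questions stay open. How far has each new bond come at its transition state? How high does each transition state stand above the separated molecules? And what distinguishes the two transition states?

For the bonds and atoms, the bond orders are of Wiberg's kind, in the IAO basis and the charges are IAO charges, at B3LYP-D3(BJ)/def2-SVP. On the bromo-bearing carbon at carbon path, the reacting atoms form a ring of five atoms at the transition state. There, C6-C9 has covered 29% of the way to its product bond order at the transition state of the bromo-bearing carbon at carbon path, and O3-C5 has covered 24% of the way to its product bond order. The transition state of the bromo-bearing carbon at oxygen path also holds a ring of five reacting atoms. In that structure, C6-C5 has covered 32% of the way to its product bond order at the transition state of the bromo-bearing carbon at oxygen path, and O3-C9 has covered 24% of the way to its product bond order. As for where these saddle points stand on the way to the products, the transition state is early in both paths.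

The heights come next. Barriers are counted from the separated molecules; unless something else is named they are given in electronic energy, in the gas phase, at ωB97M-V/def2-TZVP//B3LYP-D3(BJ)/def2-SVP. In the calculation, from the bromo-bearing carbon at carbon path to the bromo-bearing carbon at oxygen path the barrier in electronic energy above the separated molecules at ωB97M-V/def2-TZVP//B3LYP-D3(BJ)/def2-SVP in the gas phase goes up by 4.4 kcal/mol, from 18.5 kcal/mol to 22.9 kcal/mol. On these figures, the bromo-bearing carbon at carbon path is favoured over the bromo-bearing carbon at oxygen path, of the paths computed.

Turning to what separates the two transition states, the two paths are about the same in the charge on C6 and the charge on O3, all at the transition state. The alkyne carbons remain to be compared. On the bromo-bearing carbon at carbon path, C9 meets C6 and C5 meets O3. That saddle point carries a charge of -0.26 e on C9 at the transition state of the bromo-bearing carbon at carbon path and a charge of 0.06 e on C5. On the bromo-bearing carbon at oxygen path, the roles exchange: C5 meets C6 and C9 meets O3. The optimised structure of this saddle point carries a charge of -0.08 e on C5 at the transition state of the bromo-bearing carbon at oxygen path and a charge of -0.14 e on C9.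

The two ring products are isomers, so their reaction energies can be set side by side. For the overall step, the reaction energy in electronic energy between the separate, relaxed molecules of the two sides at ωB97M-V/def2-TZVP//B3LYP-D3(BJ)/def2-SVP in the gas phase on the bromo-bearing carbon at oxygen path, -57.0 kcal/mol, is higher than that on the bromo-bearing carbon at carbon path, -59.7 kcal/mol. For the reader's comparison with the gap already given, the barrier in electronic energy above the separated molecules at B3LYP-D3(BJ)/def2-SVP in the gas phase on the bromo-bearing carbon at carbon path, 7.8 kcal/mol, is lower than that on the bromo-bearing carbon at oxygen path, 12.4 kcal/mol.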